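Student: One saddle point can be quoted as several numbers, so how high is the barrier of this step, and what does each number mean?

Tutor: Start with the drawing: `CS[C:2](=[S:7])[O:6][CH2:8][C@@H:9](C)c1ccc(F)cc1>>CS[C:2]([SH:7])=[O:6].C[C:9](c1ccc(F)cc1)=[CH2:8]`. C9 carries a methyl group, a fluorophenyl ring and H9, and it is joined to the methylene carbon C8. C8 is bonded to O6, and O6 to C2, which also holds the thiocarbonyl sulfur S7 and a sulfur bearing a methyl group. Across the arrow, H9-S7 forms, H9-C9 breaks and C8-O6 breaks. C9-C8 rises to a double bond, O6-C2 rises to a double bond and C2-S7 drops to a single bond. At the transition state the reacting atoms form a ring of six atoms.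

The step drawn here, read from left to right, is a Chugaev elimination.

What might one expect from the structures alone? The forecaster reasoned that the aryl ring and the methyl group on C9 should stabilise the transition state. It reasoned that this activation would bring the barrier below that of an unactivated case. It also reasoned that S7 would have to bend over to H9 and partly break a strong carbon-hydrogen bond. On the far side the forecaster expected the new carbonyl and the conjugated alkene to roughly offset the bonds lost. That should leave the reaction mildly downhill.

Now the calculation. The setting, unless another is named: electronic energy, ωB97M-V/def2-TZVP//B3LYP-D3(BJ)/def2-SVP, the gas phase, with a barrier measured from the reactant at its lowest located minimum. The calculation finds a barrier of 44.4 kcal/mol at ωB97M-V/def2-TZVP//B3LYP-D3(BJ)/def2-SVP in the gas phase, in electronic energy, above the reactant at its lowest located minimum. On the height of this climb, the blind forecast of 30.0 kcal/mol for the barrier in electronic energy above the reactant at its lowest located minimum at ωB97M-V/def2-TZVP//B3LYP-D3(BJ)/def2-SVP in the gas phase came out 14.4 kcal/mol too low.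

Next, add zero-point energy, which yields a barrier of 39.7 kcal/mol at ωB97M-V/def2-TZVP//B3LYP-D3(BJ)/def2-SVP in the gas phase, in electronic energy with zero-point energy, above the reactant at its lowest located minimum. Enthalpy gives a barrier of 39.8 kcal/mol at ωB97M-V/def2-TZVP//B3LYP-D3(BJ)/def2-SVP in the gas phase, in enthalpy, above the reactant at its lowest located minimum. Free energy brings a barrier of 39.5 kcal/mol at ωB97M-V/def2-TZVP//B3LYP-D3(BJ)/def2-SVP in the gas phase, in free energy (harmonic, 1 atm), above the reactant at its lowest located minimum.

The treatment of low modes after Grimme places each vibration's entropy between that of a harmonic oscillator and that of a free rotor, closer to the rotor the softer the vibration, while zero-point energy and enthalpy stay harmonic. With that treatment we reach a barrier of 39.6 kcal/mol at ωB97M-V/def2-TZVP//B3LYP-D3(BJ)/def2-SVP in the gas phase, in free energy (low modes after Grimme, 1 atm), above the reactant at its lowest located minimum. The other standard state leaves a barrier of 39.5 kcal/mol at ωB97M-V/def2-TZVP//B3LYP-D3(BJ)/def2-SVP in the gas phase, in free energy (harmonic, 1 M), above the reactant at its lowest located minimum. Low modes and that standard state combined leave a barrier of 39.6 kcal/mol at ωB97M-V/def2-TZVP//B3LYP-D3(BJ)/def2-SVP in the gas phase, in free energy (low modes after Grimme, 1 M), above the reactant at its lowest located minimum.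

Now the level of theory, with the same geometries. On the geometries optimised at B3LYP-D3(BJ)/def2-SVP, the saddle point's and those of the minima on both sides, the barrier in electronic energy above the reactant at its lowest located minimum in the gas phase comes to 39.0 kcal/mol at B3LYP-D3(BJ)/def2-SVP, 39.2 kcal/mol at B3LYP/6-31G(d), 45.2 kcal/mol at ωB97X-D/def2-SVP, 43.5 kcal/mol at ωB97X-D/def2-TZVP and 44.4 kcal/mol at ωB97M-V/def2-TZVP. Pair by pair, in electronic energy in the gas phase, the change from B3LYP-D3(BJ)/def2-SVP to B3LYP/6-31G(d)//B3LYP-D3(BJ)/def2-SVP moves the barrier, counted from the reactant at its lowest located minimum, by 0.2 kcal/mol: the two values count as about the same. Likewise, in electronic energy in the gas phase, the change from B3LYP-D3(BJ)/def2-SVP to ωB97X-D/def2-SVP//B3LYP-D3(BJ)/def2-SVP raises the barrier, counted from the reactant at its lowest located minimum, by 6.2 kcal/mol. And in electronic energy in the gas phase, the change from B3LYP-D3(BJ)/def2-SVP to ωB97X-D/def2-TZVP//B3LYP-D3(BJ)/def2-SVP raises the barrier, counted from the reactant at its lowest located minimum, by 4.5 kcal/mol.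

Last, where the step leads. The path ends with a reaction energy of 4.1 kcal/mol at ωB97M-V/def2-TZVP//B3LYP-D3(BJ)/def2-SVP in the gas phase, in electronic energy, between the minima at the two ends of the path. The same ends show a reaction energy of 2.7 kcal/mol at B3LYP-D3(BJ)/def2-SVP in the gas phase, in electronic energy, between the minima at the two ends of the path. The separated molecules show a reaction energy of 11.0 kcal/mol at ωB97M-V/def2-TZVP//B3LYP-D3(BJ)/def2-SVP in the gas phase, in electronic energy, between the separate, relaxed molecules of the two sides. The blind forecast of -4.0 kcal/mol for the reaction energy in electronic energy between the separate, relaxed molecules of the two sides at ωB97M-V/def2-TZVP//B3LYP-D3(BJ)/def2-SVP in the gas phase came out 15.0 kcal/mol too low.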